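At the reacting atoms of `CC(C)[C:1](=[O:5])[Si:3](C)(C)C>>CC(C)[C:1][O:5][Si:3](C)(C)C`, the left side shows C1 bearing an isopropyl group through its methine carbon, a double bond to O5, and Si3, which in turn carries three methyl groups. As drawn, from left to right, this step is a 1,2-shift of silicon from carbon to oxygen in an acylsilane. The molecule on the left is a neutral acylsilane, and O5 in it is a carbonyl oxygen bonded to C1 alone. The molecule on the right is a neutral isomer of it, a siloxycarbene. C1 there has two neighbours, the methine carbon of the isopropyl group and O5, and carries no hydrogen. O5 stands between C1 and Si3. The new bond on the product side is Si3-O5, and the bond that is gone is Si3-C1. C1-O5 drops to a single bond. Both levels are run on one set of geometries, from B3LYP-D3(BJ)/def2-SVP; a reaction energy is the difference between the reactant and the product, each at its lowest located minimum; all energies are electronic energies in the gas phase. For this step the calculation gives a reaction energy of 23.8 kcal/mol at M06-2X/def2-TZVP and of 24.0 kcal/mol at ωB97M-V/def2-TZVP; that is a shift of +0.2 kcal/mol. Among the 105 steps counted for this class, the median shift is +0.6 kcal/mol and eight of ten fall between +0.3 kcal/mol and +0.8 kcal/mol; this step is among those counted and lies under that span. For a further step in this class, the reaction energy at ωB97M-V/def2-TZVP is estimated as the one at M06-2X/def2-TZVP plus 0.6 kcal/mol; the margin is 0.3 kcal/mol, that span's farthest reach from its median; such a margin covers the move from one level to the other and says nothing of the error left at the second. Worked on this step, 23.8 kcal/mol plus 0.6 kcal/mol makes 24.4 kcal/mol, where ωB97M-V/def2-TZVP gives 24.0 kcal/mol; 0.4 kcal/mol apart, outside the margin.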